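What the forecaster could see: the two structures, the bonds that change, the level and the medium. What it could not see: any number from the calculation. The step as drawn, with labels on the reacting atoms, is `C[C:5]1(C)[CH:2]=[CH:7][CH:1]=[C:8](c2cccc(F)c2)[S:9]1>>C[C:5](C)=[CH:2]/[CH:7]=[CH:1]\[C:8](c1cccc(F)c1)=[S:9]`. The step drawn here, read from left to right, is a six-electron ring opening of a 2H-thiopyran, in which the bond from sulfur to the saturated ring carbon breaks, to an open-chain thiocarbonyl compound with a cis middle double bond.

Reading the drawing first, for my own later use. The ring on the left has six atoms: S9, C5, C2, C7, C1 and C8. Sulfur sits between C5 and C8. C5 is the saturated carbon and carries two methyl groups, and C8 carries the fluorophenyl ring. The double bonds drawn in the ring are C2-C7 and C1-C8. One bond breaks, S9-C5, and no new bond joins two separate atoms, so the ring is gone on the right. Walking along the chain on the right: S9-C8 rises to a double bond, C5-C2 rises to a double bond and C7-C1 rises to a double bond. C2-C7 drops to a single bond, and C1-C8 drops to a single bond.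

Now the forecast, from these structures alone. The forecaster reasoned that the opening would cost energy because a carbon-sulfur double bond was a weak pi bond, and that the barrier had to sit above the reaction energy. It reasoned that a tertiary C5 with its two methyl groups would weaken the breaking bond. The trisubstituted alkene forming at C5 should help as well, and the aryl group on C8 should conjugate with the developing thiocarbonyl. A large, polarisable sulfur with long bonds should give a soft cleavage that develops late. The forecaster guessed one figure for the barrier and one for S9-C5 at the transition state, with that bond stretched beyond its normal single-bond value. It concluded that the transition state would lie late.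

Then the calculation. The setting, unless another is named: electronic energy, ωB97M-V/def2-TZVP//B3LYP-D3(BJ)/def2-SVP, the gas phase, with a barrier measured from the reactant at its lowest located minimum.

Where does the open form lie? The computed answer is a 20.3 kcal/mol reaction energy between the reactant and the product, each at its lowest located minimum, in electronic energy at ωB97M-V/def2-TZVP//B3LYP-D3(BJ)/def2-SVP in the gas phase.

How high is the climb to the saddle point? Here the calculation has a 33.0 kcal/mol barrier above the reactant at its lowest located minimum, in electronic energy at ωB97M-V/def2-TZVP//B3LYP-D3(BJ)/def2-SVP in the gas phase. The blind forecast of 29.0 kcal/mol for the barrier in electronic energy above the reactant at its lowest located minimum at ωB97M-V/def2-TZVP//B3LYP-D3(BJ)/def2-SVP in the gas phase came out 4.0 kcal/mol too low.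

The saddle point itself is a true one, with a single imaginary frequency of 274i cm-1. Along the path the bonds change in one stage.

How stretched is the breaking bond? The path starts with S9-C5 measuring 1.86 Å at the reactant end of the path, and the optimised structure at the saddle point has S9-C5 measuring 2.63 Å at the transition state. The forecast of 2.45 Å for S9-C5 came out 0.18 Å too short.

For the electrons, one convention to keep in mind: by bond order is meant the Wiberg bond order in the IAO basis, by charge the IAO charge, at B3LYP-D3(BJ)/def2-SVP.

What do the two ends of the breaking bond carry? The path opens with 0.14 e on S9 at the reactant end of the path and -0.01 e on C5. Then come -0.10 e on S9 at the transition state and 0.14 e on C5.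

How far have the bonds come at the saddle point? For the bond that breaks, the computed value is a bond order of 0.28 for S9-C5. Along the chain stand a bond order of 1.47 for S9-C8, a bond order of 1.45 for C5-C2 and a bond order of 1.44 for C7-C1. Then come a bond order of 1.37 for C2-C7 and a bond order of 1.34 for C1-C8. S9-C5 has covered 72% of the way to its product bond order. The blind forecast that the transition state would be late holds: this is a late transition state.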